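Start at the reactant end of the path, with the molecule as drawn, `[N-]=[N+]=Nc1cccc(-c2cccnc2)n1`. It is a pyridine ring with two groups on it, one on each of the two carbons next to the ring nitrogen. One group is a second pyridine ring, the other an azide, a chain of three nitrogens. Here is the whole step with the reacting atoms labelled: `c1cncc(-c2ccc[c:2]([N:8]=[N+:1]=[N-:9])[n:6]2)c1>>c1cncc(-c2ccc[c:2]3[n:8][n:1][n:9][n:6]23)c1`. Read the left side first. C2 is the ring carbon that bears the azide, and N6 is the ring nitrogen bonded to it. The chain runs N8, N1, N9: N8 is bonded to C2, N1 carries the formal plus charge, and N9, the chain end, carries the formal minus charge. Now the right side, `c1cncc(-c2ccc[c:2]3[n:8][n:1][n:9][n:6]23)c1`. N9 is bonded to N6, and the chain has become part of a ring.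

As drawn, from left to right, this step is an azide-tetrazole ring closure.

The product has a five-membered ring of four nitrogens and one carbon, fused to the old six-membered ring. The second pyridine ring stands as it stood. One bond forms, N6-N9, and none breaks. Further bonds change in computed bond order, among them C2-N8 and N1-N9. The bond orders are of Wiberg's kind, in the IAO basis and the charges are IAO charges. By the computed bond orders, C2-N8 goes up in order and N1-N9 goes down in order.

That leaves what a chemist planning to make this ring wants to know. How high is the climb from the azide? Where on the path does the transition state lie? Does the path stop anywhere on the way? And where does the far end of the path stand against the start?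

A word on the numbers that come: unless something else is named, an energy here is an electronic energy at B3LYP-D3(BJ)/def2-SVP in the gas phase, and a barrier is counted from the minimum at the reactant end of the path. The atoms to keep an eye on are N9 and N6, the chain end and the ring nitrogen that share the new bond. In the calculation, 4% into the stretch of the path in which the bonds change, the electronic energy at B3LYP-D3(BJ)/def2-SVP in the gas phase stands at 14.4 kcal/mol above the minimum at the reactant end of the path; N6-N9 is 2.43 Å long (bond order 0.10).

Next, go to the top of the climb. The climb comes out as a barrier in electronic energy above the minimum at the reactant end of the path at B3LYP-D3(BJ)/def2-SVP in the gas phase that comes to 20.8 kcal/mol. Set beside it is a barrier in electronic energy above the minimum at the reactant end of the path at ωB97M-V/def2-TZVP//B3LYP-D3(BJ)/def2-SVP in the gas phase that comes to 19.9 kcal/mol. As for its place, the transition state lies at 50% of the stretch of the path in which the bonds change. Judged by how far the bond changes have come, the transition state is early. Over its whole length, the path has a single stage.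

Then back to the new bond on the far side of the saddle point. At what place in the stretch has N6-N9 come to its midway mark? N6-N9 is half changed at 60% of the stretch of the path in which the bonds change.

Now the same two nitrogens once more, on the product side of that mark. On the computed path, 75% into the stretch of the path in which the bonds change, the electronic energy at B3LYP-D3(BJ)/def2-SVP in the gas phase stands at 16.7 kcal/mol above the minimum at the reactant end of the path; N6-N9 is 1.68 Å long (bond order 0.81). The point at 75% of that stretch is not the path's end: its energy stands 13.5 kcal/mol above the minimum at the product end of the path. The calculation gives a 3.2 kcal/mol reaction energy in electronic energy between the minima at the two ends of the path at B3LYP-D3(BJ)/def2-SVP in the gas phase. B3LYP-D3(BJ)/def2-SVP puts this step's reaction energy too high: on the same geometries ωB97M-V/def2-TZVP gives -2.7 kcal/mol. In electronic energy the step is therefore downhill, not uphill.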